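`CCOc1ccc(/C=N/Nc2nc(C)c([C:1](C)=[O:2])s2)cc1.[RuH:3]<-1<-2<-3<-4<-5<-6([N](CC[NH2:4]6)S(=O)(C)=O)<-[cH]6[cH]1[cH]2[cH]3[cH]4[cH]56`

The organic partner is a ketone whose carbonyl carbon C1, double-bonded to O2, carries a methyl group and is bound to a thiazole ring; that ring also holds a methyl group and, on the carbon between its nitrogen and its sulfur, a hydrazone arm ending in an ethoxyphenyl group. The step, the reduction of this ketone by a ruthenium hydride complex, reads `CCOc1ccc(/C=N/Nc2nc(C)c([C:1](C)=[O:2])s2)cc1.[RuH:3]<-1<-2<-3<-4<-5<-6([N](CC[NH2:4]6)S(=O)(C)=O)<-[cH]6[cH]1[cH]2[cH]3[cH]4[cH]56>>CCOc1ccc(/C=N/Nc2nc(C)c([C@H:1](C)[OH:2])s2)cc1.[Ru:3]<-1<-2<-3<-4<-56(<-[cH]7[cH]5[cH]4[cH]3[cH]1[cH]27)[NH:4]CC[N]6S(=O)(C)=O`. The change drawn is a transfer of two hydrogens, one from ruthenium and one from nitrogen, to a carbonyl group. As drawn, C1-H3 and O2-H4 form, and Ru3-H3 and N4-H4 break. The neural network potential OrbMol v2 supplied both geometries and energies. The ligands on Ru3 at the start include benzene and a mesylated ethylenediamine. An ethylene bridge joins N4 to the nitrogen that bears the mesyl group, and with Ru3 these atoms form a five-membered ring. Ru3 carries H3 directly, and N4, bonded to Ru3, carries H4 beside a second hydrogen. In the product, C1 is a stereocentre drawn with one configuration and holds a hydroxyl group, while the thiazole and the hydrazone arm stay as they were. The drawing leaves open how the partners lie at the two ends, how far each hydrogen has travelled at the saddle point, and what lies on the path between. How do the partners lie? At the start and at the end the two molecules form one complex. No bond lengths are given for the start and the end, as too few were checked. How far have the hydrogens travelled? The hydride still bridges metal and carbon at the saddle point, nearer to carbon, while the proton is on the move. On the side of the hydride, at the transition state C1-H3 measures 1.21 Å, and Ru3-H3 is 1.88 Å at the transition state. On the side of the proton, N4-H4 is 1.21 Å at the transition state, and O2-H4 stands at 1.29 Å in the transition structure. The angle Ru3-H3-C1 is 154° in the transition structure, and the angle N4-H4-O2 measures 167° at the saddle. Within the carbonyl group and the chelate, at the transition state O2-C1 stands at 1.33 Å, and Ru3-N4 comes to 2.08 Å at the saddle. OrbMol v2 approximates ωB97M-V/def2-TZVPD, and a small network trained at that level on like steps corrected its electronic energies. Does anything lie between the two ends? The path runs through to the alcohol, and it is less sure that no ion pair, with the hydride alone moved, lies on the way behind a saddle point of its own. Counting starts at the starting form, with gas-phase electronic energy. The path from ketone to alcohol crosses a saddle point 20.8 kcal/mol above the start. Just one starting conformer and arrangement of the partners was followed. The second minimum sits 7.8 kcal/mol above the first. Zero-point energy is missing from the electronic energies, and a hydrogen moves in this step.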